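I start with what is drawn. One molecule is `COc1ccc([C:4]#[N+:8][CH2-:5])cc1`. C4 carries the methoxy-substituted benzene ring and is triply bonded to N8, which bears the formal positive charge. C5 is a methylene end with the formal negative charge, attached to N8. The other molecule is `C[C:7]#[CH:6]`. C7 carries a methyl group. C6 carries only a hydrogen.

Now the product, `COc1ccc([C:4]2=[N:8][CH2:5][C:7](C)=[CH:6]2)cc1`. It holds a five-membered ring made of C4, N8, C5, C7 and C6. I go through the bonds. C4-C6 forms. C5-C7 forms. That gives two new bonds, and the ring is closed. The aryl-bearing carbon has joined the unsubstituted alkyne carbon, and the methylene end has joined the methyl-bearing one. C6-C7, drawn triple in the alkyne, is drawn double in the ring, and C4-N8 likewise goes from triple to double. The formal charges on N8 and C5 are gone in the product.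

That is the step. What does it cost, and what does it release? How does the answer depend on the level named beside it? I need a convention for the energies: barriers are counted from the separated molecules; unless something else is named they are given in electronic energy, in the gas phase, at B3LYP-D3(BJ)/def2-SVP. The saddle point and the minima on both sides were optimised at that level, and every other level is a single point on those geometries.

I take the geometry's own level as the reference. The calculation finds a barrier of 7.8 kcal/mol in electronic energy above the separated molecules at B3LYP-D3(BJ)/def2-SVP in the gas phase. The ring closure comes with a -91.8 kcal/mol reaction energy in electronic energy between the separate, relaxed molecules of the two sides at B3LYP-D3(BJ)/def2-SVP in the gas phase.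

Next level, same basis set name. I get a barrier of 7.0 kcal/mol in electronic energy above the separated molecules at PBE0-D3(BJ)/def2-SVP//B3LYP-D3(BJ)/def2-SVP in the gas phase. As for the shift, set against B3LYP-D3(BJ)/def2-SVP, PBE0-D3(BJ)/def2-SVP//B3LYP-D3(BJ)/def2-SVP moves the barrier, counted from the separated molecules, by 0.8 kcal/mol, which counts as about the same, both in electronic energy in the gas phase. The reaction side shows a -102.5 kcal/mol reaction energy in electronic energy between the separate, relaxed molecules of the two sides at PBE0-D3(BJ)/def2-SVP//B3LYP-D3(BJ)/def2-SVP in the gas phase.

I stay with that basis set and move on. The computed value is a barrier of 10.2 kcal/mol in electronic energy above the separated molecules at ωB97X-D/def2-SVP//B3LYP-D3(BJ)/def2-SVP in the gas phase. Here, set against B3LYP-D3(BJ)/def2-SVP, ωB97X-D/def2-SVP//B3LYP-D3(BJ)/def2-SVP raises the barrier, counted from the separated molecules, by 2.4 kcal/mol, both in electronic energy in the gas phase. Beside it stands a -99.5 kcal/mol reaction energy in electronic energy between the separate, relaxed molecules of the two sides at ωB97X-D/def2-SVP//B3LYP-D3(BJ)/def2-SVP in the gas phase.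

Now the other basis set. On the same geometries I find a barrier of 11.0 kcal/mol in electronic energy above the separated molecules at ωB97X-D/6-311+G(d,p)//B3LYP-D3(BJ)/def2-SVP in the gas phase. In this case, set against B3LYP-D3(BJ)/def2-SVP, ωB97X-D/6-311+G(d,p)//B3LYP-D3(BJ)/def2-SVP raises the barrier, counted from the separated molecules, by 3.2 kcal/mol, both in electronic energy in the gas phase. For the ring closure I note a -95.3 kcal/mol reaction energy in electronic energy between the separate, relaxed molecules of the two sides at ωB97X-D/6-311+G(d,p)//B3LYP-D3(BJ)/def2-SVP in the gas phase.

One level is left. It has a barrier of 10.3 kcal/mol in electronic energy above the separated molecules at M06-2X/6-311+G(d,p)//B3LYP-D3(BJ)/def2-SVP in the gas phase. With it goes a -91.5 kcal/mol reaction energy in electronic energy between the separate, relaxed molecules of the two sides at M06-2X/6-311+G(d,p)//B3LYP-D3(BJ)/def2-SVP in the gas phase. For the shift, set against B3LYP-D3(BJ)/def2-SVP, M06-2X/6-311+G(d,p)//B3LYP-D3(BJ)/def2-SVP raises the barrier, counted from the separated molecules, by 2.5 kcal/mol, both in electronic energy in the gas phase.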